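What is attached to the atoms that have to react? In `CO[C:7](=[CH2:9])[O:6][CH2:8][C:5](c1ccc([N+](=O)[O-])cc1)=[CH2:4]` the carbon C7 carries a methoxy group and O6, and it stands in a double bond to the methylene end C9. O6 leads on to the methylene carbon C8, and C8 is attached to C5. C5 carries a para-nitrophenyl group and stands in a double bond to a second methylene end, C4. So C9 and C4 bear only hydrogen, and the two groups sit on C7 and C5.

What has to happen to these atoms? The reaction as drawn is `CO[C:7](=[CH2:9])[O:6][CH2:8][C:5](c1ccc([N+](=O)[O-])cc1)=[CH2:4]>>CO[C:7]([CH2:9][CH2:4][C:5](c1ccc([N+](=O)[O-])cc1)=[CH2:8])=[O:6]`. C9-C4 forms and O6-C8 breaks. C7-O6 rises to a double bond and C8-C5 rises to a double bond. C9-C7 drops to a single bond and C5-C4 drops to a single bond. The ester `C=C(CCC(=O)OC)c1ccc([N+](=O)[O-])cc1` is the result.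

Where, then, is the fork, if both routes make and break the same bonds? It lies in the shape of the transition state. On both routes the reacting atoms form a ring of six atoms. On one route these atoms lie roughly as in the chair form of cyclohexane, on the other roughly as in its boat form, and the paths go by those two names.

Which shape should be reached at the smaller cost? The forecaster reasoned that the chair would keep the ends of the ring staggered. It thought that the boat would impose eclipsing across the ring. The forecaster judged that the para-nitrophenyl group would lower both barriers alike. The forecaster argued that nothing on C4 or C9 would penalise the chair. The forecaster expected that the chair path would have the lower barrier. The forecaster expected that the gap would stay limited because the boat would suffer mainly from eclipsing.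

The level is ωB97M-V/def2-TZVP//B3LYP-D3(BJ)/def2-SVP in the gas phase, the energies are given in electronic energy and a barrier is counted from the reactant at its lowest located minimum, unless something else is named. On the order of the two paths, the blind forecast that the chair path would have the lower barrier holds: the barrier in electronic energy above the reactant at its lowest located minimum at ωB97M-V/def2-TZVP//B3LYP-D3(BJ)/def2-SVP in the gas phase on the boat path, 26.5 kcal/mol, is higher than that on the chair path, 22.2 kcal/mol. The blind forecast of 4.0 kcal/mol for the gap by which the chair path would lie below the other, both barriers taken in electronic energy above the reactant at its lowest located minimum at ωB97M-V/def2-TZVP//B3LYP-D3(BJ)/def2-SVP in the gas phase, came out 0.3 kcal/mol too small, which counts as a hit.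

Two barriers still leave the structures unexamined. What do the two saddle points look like, and how far has each come? Charges are IAO charges and bond orders are Wiberg bond orders in the IAO basis, at B3LYP-D3(BJ)/def2-SVP. The calculation places C9-C4 at 2.34 Å and O6-C8 at 1.78 Å at the chair transition state. On the other path the optimised structure has C9-C4 at 2.25 Å and O6-C8 at 1.70 Å at the boat transition state. Where do these structures stand between the two ends of the reaction? The transition state is early in both paths. Is either changing bond in front on the boat path? At the boat transition state, C9-C4 and O6-C8 are about equally far along.

What does the comparison of the two paths come to? The chair path is favoured over the boat path, of the paths computed. In numbers, the barrier in electronic energy above the reactant at its lowest located minimum at ωB97M-V/def2-TZVP//B3LYP-D3(BJ)/def2-SVP in the gas phase of the boat path lies 4.3 kcal/mol above that of the chair path. Is a comparison also available from the calculation that supplied the geometries? The barrier in electronic energy above the reactant at its lowest located minimum at B3LYP-D3(BJ)/def2-SVP in the gas phase on the chair path, 18.2 kcal/mol, is lower than that on the boat path, 20.5 kcal/mol. Does the reaction energy separate the two paths? The reaction energy in electronic energy between the reactant and the product, each at its lowest located minimum at ωB97M-V/def2-TZVP//B3LYP-D3(BJ)/def2-SVP in the gas phase on the chair path, -37.0 kcal/mol, and that on the boat path, -37.2 kcal/mol, are about the same.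

A sceptic next asks what differs at the saddle points themselves. Do the charges differ on the atoms of the bond that breaks? The charge on O6 at the boat transition state, -0.40 e, is more positive than that at the chair transition state, -0.43 e, and the charge on C8 at the chair transition state, -0.10 e, is more negative than that at the boat transition state, -0.07 e. And on the atoms of the bond that forms? The charge on C9 at the boat transition state, -0.38 e, is more negative than that at the chair transition state, -0.35 e, and the charge on C4 at the chair transition state, -0.22 e, and that at the boat transition state, -0.21 e, are about the same.

That leaves the distances, set side by side. For the bond that breaks, O6-C8 at the boat transition state, 1.70 Å, is shorter than that bond at the chair transition state, 1.78 Å. For the bond that forms, C9-C4 at the boat transition state, 2.25 Å, is shorter than that bond at the chair transition state, 2.34 Å. Does the C9-C4 distance go along with the barrier here?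

In this pair the lower barrier in electronic energy above the reactant at its lowest located minimum at ωB97M-V/def2-TZVP//B3LYP-D3(BJ)/def2-SVP in the gas phase goes with the longer C9-C4 distance at the transition state.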